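How high is the barrier of the step `COC(=O)[C@@H]1C[C@@H:3]2[N:8]=[N:6][C@H:9]1[CH:7]=[N:2]2>>COC(=O)[C@@H]1C[CH:3]=[N:2][CH:7]=[CH:9]1.[N:6]#[N:8]`, and which numbers can stand for it?

The reactant is a bicycle with C3 and C9 as its bridgeheads. One bridge is the nitrogen pair N6 and N8, drawn with a double bond between them. A second bridge is C7 and N2, also drawn with a double bond. The third bridge has two carbons: the ester group sits on the carbon next to C9, and a methylene group lies next to C3. Two bonds break, C9-N6 and N8-C3. N6-N8 ends as the triple bond of dinitrogen. C9-C7 and C3-N2 rise to double bonds, and N2-C7 drops to a single bond.

The step drawn here, read from left to right, is a retro-Diels-Alder loss of dinitrogen from the bicyclic adduct of an azine and an alkene.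

The forecaster expected a strong driving force from dinitrogen, from the opening of the bicycle and from the conjugated pair of double bonds in the new ring. The forecaster assumed that the ester group would be a spectator. It reasoned that the new ring would offer no extra stabilization, and that this would push the barrier up somewhat. The forecaster argued that the bridge of C7 and N2 would stabilize the transition state as conjugation developed.

Now for the energies: barriers are counted from the reactant at its lowest located minimum; unless something else is named they are given in electronic energy, in the gas phase, at ωB97M-V/def2-TZVP//B3LYP-D3(BJ)/def2-SVP. The climb to the saddle point comes out as a barrier of 10.8 kcal/mol in electronic energy above the reactant at its lowest located minimum at ωB97M-V/def2-TZVP//B3LYP-D3(BJ)/def2-SVP in the gas phase. As to the height of this climb, the blind forecast of 32.0 kcal/mol for the barrier in electronic energy above the reactant at its lowest located minimum at ωB97M-V/def2-TZVP//B3LYP-D3(BJ)/def2-SVP in the gas phase came out 21.2 kcal/mol too high.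

Zero-point energy is the vibrational energy that a molecule keeps even in its lowest state. With this term included, the calculation has a barrier of 8.9 kcal/mol in electronic energy with zero-point energy above the reactant at its lowest located minimum at ωB97M-V/def2-TZVP//B3LYP-D3(BJ)/def2-SVP in the gas phase. Enthalpy brings a barrier of 9.1 kcal/mol in enthalpy above the reactant at its lowest located minimum at ωB97M-V/def2-TZVP//B3LYP-D3(BJ)/def2-SVP in the gas phase. The next kind of energy gives a barrier of 8.6 kcal/mol in free energy (harmonic, 1 atm) above the reactant at its lowest located minimum at ωB97M-V/def2-TZVP//B3LYP-D3(BJ)/def2-SVP in the gas phase. Treating the low modes separately yields a barrier of 8.6 kcal/mol in free energy (low modes after Grimme, 1 atm) above the reactant at its lowest located minimum at ωB97M-V/def2-TZVP//B3LYP-D3(BJ)/def2-SVP in the gas phase. The change of standard state gives a barrier of 8.6 kcal/mol in free energy (harmonic, 1 M) above the reactant at its lowest located minimum at ωB97M-V/def2-TZVP//B3LYP-D3(BJ)/def2-SVP in the gas phase. Both changes applied at once give a barrier of 8.6 kcal/mol in free energy (low modes after Grimme, 1 M) above the reactant at its lowest located minimum at ωB97M-V/def2-TZVP//B3LYP-D3(BJ)/def2-SVP in the gas phase.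

The geometries stay fixed while the level varies: the barrier in electronic energy above the reactant at its lowest located minimum in the gas phase, always with the saddle point and the minima on both sides as optimised at B3LYP-D3(BJ)/def2-SVP, comes to 7.4 kcal/mol at B3LYP-D3(BJ)/def2-SVP, 9.7 kcal/mol at M06-2X/6-311+G(d,p), 9.5 kcal/mol at M06-2X/def2-TZVP, 12.3 kcal/mol at ωB97X-D/def2-SVP and 10.8 kcal/mol at ωB97M-V/def2-TZVP. Each of the three shifts below starts from the level of the geometries. In electronic energy in the gas phase, the change from B3LYP-D3(BJ)/def2-SVP to M06-2X/6-311+G(d,p)//B3LYP-D3(BJ)/def2-SVP raises the barrier, counted from the reactant at its lowest located minimum, by 2.3 kcal/mol. In electronic energy in the gas phase, the change from B3LYP-D3(BJ)/def2-SVP to M06-2X/def2-TZVP//B3LYP-D3(BJ)/def2-SVP raises the barrier, counted from the reactant at its lowest located minimum, by 2.1 kcal/mol. In electronic energy in the gas phase, the change from B3LYP-D3(BJ)/def2-SVP to ωB97X-D/def2-SVP//B3LYP-D3(BJ)/def2-SVP raises the barrier, counted from the reactant at its lowest located minimum, by 4.9 kcal/mol.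

Solvent comes in at the end of this survey. Going from the gas phase to a conductor-like polarizable continuum model of acetonitrile at B3LYP-D3(BJ)/def2-SVP, in electronic energy, raises the barrier, counted from the reactant at its lowest located minimum, by 1.8 kcal/mol. Going from the gas phase to the SMD (solvation model based on density) continuum model of acetonitrile at B3LYP-D3(BJ)/def2-SVP, in electronic energy, raises the barrier, counted from the reactant at its lowest located minimum, by 2.3 kcal/mol.

The step leads to dinitrogen and the new ring. The path closes with a reaction energy in electronic energy between the minima at the two ends of the path at ωB97M-V/def2-TZVP//B3LYP-D3(BJ)/def2-SVP in the gas phase that comes to -36.2 kcal/mol. The same two minima give a reaction energy in electronic energy between the minima at the two ends of the path at B3LYP-D3(BJ)/def2-SVP in the gas phase that comes to -34.2 kcal/mol. The free products show a reaction energy in electronic energy between the separate, relaxed molecules of the two sides at ωB97M-V/def2-TZVP//B3LYP-D3(BJ)/def2-SVP in the gas phase that comes to -33.9 kcal/mol. The blind forecast of -38.0 kcal/mol for the reaction energy in electronic energy between the separate, relaxed molecules of the two sides at ωB97M-V/def2-TZVP//B3LYP-D3(BJ)/def2-SVP in the gas phase came out 4.1 kcal/mol too low.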